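Which bonds does the step `COC(=O)[C:1]#[N+:9][N-:8]C.FC(F)(F)[C:7]#[CH:4]>>COC(=O)[c:1]1[n:9][n:8](C)[c:7](C(F)(F)F)[cH:4]1` make between its two reactants, and what does it build from them?

On the left, the nitrile imine has a methyl ester group on C1 and a methyl group on N8, and the alkyne has a trifluoromethyl group on C7 and one hydrogen on C4. As drawn, from left to right, this step is a 1,3-dipolar cycloaddition of a nitrile imine to an alkyne.

The nitrile imine is an open chain: C1 is triply bonded to N9, N9 carries a formal positive charge, and N8, bonded to N9, carries a formal negative charge. The alkyne is a terminal one, with a triple bond C4-C7. On the right stands one neutral molecule, a pyrazole, whose five-membered ring consists of C1, N9, N8, C7 and C4. Two bonds are new on the product side: C1-C4 and N8-C7, each joining an end of the nitrile imine to an end of the alkyne. C1-N9 and C4-C7, triple bonds on the left, stand as ring bonds on the right, and no pair of bonded atoms comes apart. The methyl and trifluoromethyl groups sit on neighbouring ring atoms, and the ring hydrogen on C4 stands between C7 and C1.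

All energies are electronic energies in the gas phase; by reaction energy is meant the difference between the separate, relaxed molecules of the two sides; one set of geometries, optimised at B3LYP-D3(BJ)/def2-SVP, serves both levels. The reaction energy of this step is -119.8 kcal/mol at B3LYP-D3(BJ)/def2-SVP, -109.9 kcal/mol at B3LYP-D3(BJ)/def2-TZVP: the reaction energy shifts by +9.9 kcal/mol. Over 384 counted steps of this class, the same change of level shifts the reaction energy by +8.7 kcal/mol in the median, by +7.9 kcal/mol to +10.2 kcal/mol in eight of ten; this step, one of those counted, lies inside that span. Given a further step of the class, the reaction energy at B3LYP-D3(BJ)/def2-TZVP is estimated as the one at B3LYP-D3(BJ)/def2-SVP plus 8.7 kcal/mol; 1.5 kcal/mol is the margin, that span's farthest reach from its median; it is the shift's spread that the margin measures: how near either level comes to the true value is another matter. For this step the rule yields -119.8 kcal/mol plus 8.7 kcal/mol, that is -111.1 kcal/mol; at B3LYP-D3(BJ)/def2-TZVP the calculation gives -109.9 kcal/mol; the difference, 1.2 kcal/mol, is inside the margin.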